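`[H]/[N:6]=[C:7](N)/[C:9](O)=[N:1]\[NH2:3]`

Question: how does H3 travel from N3 to N6 in `[H]/[N:6]=[C:7](N)/[C:9](O)=[N:1]\[NH2:3]`, where along the path does the transition state lie, and what does the climb cost?

Start with what the drawn structure shows. N3 is the terminal amino nitrogen of a hydrazone unit and is attached to N1. N1 is doubly bonded to C9, and C9 carries a hydroxyl group. C9 is singly bonded to C7, which carries an amino group and is doubly bonded to the imine nitrogen N6. The product is `[H]/[N:3]=[N:1]\[C:9](O)=[C:7](N)[NH2:6]`. The bond N3-H3 breaks and the bond N6-H3 forms. Along the chain, N1-N3 rises to a double bond, C9-N1 drops to a single bond, C9-C7 rises to a double bond and C7-N6 drops to a single bond. Counting H3, N3, N1, C9, C7 and N6 gives a ring of six atoms at the transition state.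

What would one expect from the structures alone? The forecaster reasoned that a hydrogen shift between two nitrogens across a conjugated chain would go through a single saddle point, with no plateau on the way. It expected the hydrogen to sit roughly midway between the two nitrogens there, so that neither bond change would precede the other. The forecaster argued that the chain must distort, and it thought that the six-membered ring and the two nitrogen ends should keep the cost within bounds. The forecaster judged the product to be the poorer tautomer, so the transition state was expected to lie late.

Now follow the path. Two conventions are needed: by bond order is meant the Wiberg bond order in the IAO basis, by charge the IAO charge, and energies are given in electronic energy at B3LYP-D3(BJ)/def2-SVP in the gas phase, unless something else is named, and a barrier is counted from the minimum at the reactant end of the path. Look at where H3 stands between its two nitrogens near the start of the stretch: at 2% of the stretch of the path in which the bonds change the electronic energy at B3LYP-D3(BJ)/def2-SVP in the gas phase is 21.0 kcal/mol above the minimum at the reactant end of the path, with N6-H3 at 1.67 Å (bond order 0.13), N3-H3 at 1.04 Å (0.79). The next thing to look at is the top of the profile, with the same two distances and bond orders in view: at 40% of that stretch the energy is 41.0 kcal/mol, with N6-H3 at 1.21 Å (bond order 0.55), N3-H3 at 1.44 Å (0.34).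

Where is the saddle point on this stretch? The calculation places it plainly: the transition state lies at 40% of the stretch of the path in which the bonds change. On its position, the blind forecast that the transition state would be late does not hold: judged by how far the bond changes have come, the transition state is central. For the two bonds to H3 there, the calculation finds that N3-H3 and N6-H3 are about equally far along at the transition state. On the sequence, the blind forecast that the two bonds would change together along the path is left without a verdict here. On the shape of the path, the forecast that the path would run in one stage holds: along the path the bonds change in one stage.

How high is the climb? The calculation gives a barrier of 41.0 kcal/mol in electronic energy above the minimum at the reactant end of the path at B3LYP-D3(BJ)/def2-SVP in the gas phase. On the same geometries, the second level gives a barrier of 43.2 kcal/mol in electronic energy above the minimum at the reactant end of the path at ωB97M-V/def2-TZVP//B3LYP-D3(BJ)/def2-SVP in the gas phase. On the height, the blind forecast of 31.0 kcal/mol for the barrier in electronic energy above the minimum at the reactant end of the path at B3LYP-D3(BJ)/def2-SVP in the gas phase came out 10.0 kcal/mol too low.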